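On the left of `COC(=O)C[N+:9](=[CH2:8])[O-:1].C[C:2]#[CH:5]>>COC(=O)C[N:9]1[CH2:8][C:2](C)=[CH:5][O:1]1`, the nitrogen N9 of the nitrone carries the methylene carbon C8, the oxygen O1 and a methylene link to a methyl ester. As drawn, from left to right, this step is a 1,3-dipolar cycloaddition of a nitrone to an alkyne.

The ester group stands one carbon away from N9, and it is drawn the same on both sides of the arrow. C8 bears two hydrogens and is bonded to nothing else but N9. The nitrone carries two formal charges, plus on N9 and minus on O1. The other molecule is propyne, whose triple bond joins C2 and C5. C2 bears the methyl group and C5 bears one hydrogen. The two ends of the alkyne therefore differ, and the drawing pairs them in one way: C8 meets the methyl-bearing C2, and O1 meets the hydrogen-bearing C5.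

Two new bonds form, C8-C2 and O1-C5. The C8-N9 double bond drops to a single bond, and the C2-C5 triple bond drops to a double bond. N9 and O1 are joined by a single line on both sides of the arrow. The product, `COC(=O)CN1CC(C)=CO1`, is a neutral five-membered ring with its oxygen and nitrogen adjacent. Its nitrogen keeps the ester side chain and no longer bears a charge, and its one ring double bond has the methyl group at one end and a hydrogen at the other.

Electronic energies in the gas phase, barriers from the separated molecules; both levels on geometries from B3LYP-D3(BJ)/def2-SVP. Between B3LYP-D3(BJ)/def2-SVP and B3LYP-D3(BJ)/def2-TZVP this step's barrier moves by +5.1 kcal/mol: from 7.6 kcal/mol to 12.7 kcal/mol. Eight of ten of the 194 steps of its class computed alike show a move between +3.8 kcal/mol and +5.4 kcal/mol, with a median of +4.6 kcal/mol: this step lies inside that span. What to allow for on a next step of this class computed alike: 0.8 kcal/mol around the barrier at B3LYP-D3(BJ)/def2-SVP with the class's median added, as in eight of ten or more of these steps. On this step itself 7.6 kcal/mol with the median added gives 12.2 kcal/mol, 0.5 kcal/mol from the 12.7 kcal/mol at B3LYP-D3(BJ)/def2-TZVP: within that allowance; taken as it is, the barrier at B3LYP-D3(BJ)/def2-SVP misses that at B3LYP-D3(BJ)/def2-TZVP by 5.1 kcal/mol; this step is one of the 194 steps counted.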